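Two bonds have to be made in `C/[N+:9]([CH2-:1])=[CH:5]/C#N.CC[C:8]#[CH:3]>>CC[C:8]1=[CH:3][C@H:5](C#N)[N:9](C)[CH2:1]1`: C5-C3 and C1-C8. Nothing has to be broken outright. C3-C8 stays in place and drops to a double bond.

What does the three-atom partner bring? In `[CH2-:1]/[N+:9](C)=[CH:5]\C#N` the chain runs C1, N9, C5. C1 is a methylene end with a formal negative charge, N9 bears a formal positive charge and a methyl group, and a double bond joins N9 to C5, which carries one hydrogen and the cyano group. C1 and C5 are the two ends of the chain, and each of them takes one new bond.

What does the other partner bring? `[CH:3]#[C:8]CC` is a terminal alkyne. C3 carries the terminal hydrogen and C8 carries the ethyl group, and these two carbons are the two ends of the triple bond. Each of them takes one new bond as well.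

Which end goes to which? As drawn, C5 joins C3 and C1 joins C8. The carbon with the cyano group thus stands next to the alkene carbon with the hydrogen, and the carbon with the ethyl group stands next to the former methylene end.

What comes out? `CC[C:8]1=[CH:3][C@H:5](C#N)[N:9](C)[CH2:1]1` has a five-membered ring of C8, C3, C5, N9 and C1, with the double bond between C8 and C3. N9 has three single bonds, to C1, to C5 and to its methyl group, and no formal charge. C5 carries the cyano group and a hydrogen and is a stereocentre. Both new bonds belong to the same step, and one saddle point lies between the partners and the product.

How high is that saddle point?

No structure was relaxed in a solvent: each number there rests on single points at the gas-phase geometries and is set against the gas phase; energies are electronic, at B3LYP-D3(BJ)/def2-SVP, the barrier counted from the complex of the two partners; 0.5 kcal/mol or less counts as about the same. For this step the calculation finds a barrier of 7.3 kcal/mol in the gas phase.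

In the conductor-like model acetonitrile raises the barrier by 1.7 kcal/mol and toluene raises it by 0.9 kcal/mol. In SMD acetonitrile raises the barrier by 1.8 kcal/mol and toluene raises it by 0.9 kcal/mol. Which of the two continuum models is used, the conductor-like one or SMD, moves the barrier by no more than 0.5 kcal/mol for either solvent.

The charges are IAO charges. The labelled atoms are the chain C1, N9 and C5 and the alkyne carbons C3 and C8; C5-C3 and C1-C8 form at them, and C3-C8 drops to a double bond. At the transition state the labelled atoms bear 0.15 e less charge, signs aside, than at the reactant end of the path. In every 100 steps computed alike whose labelled atoms bear over 0.10 e less charge, signs aside, at the transition state, acetonitrile in the conductor-like model lowers the barrier in 31, raises it in 33 and leaves it about the same in 36: this step belongs to the 33 with the higher barrier; in SMD acetonitrile raises this step's barrier.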